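Notes to self, on one step: `CS(=O)(=O)[N:6]=[N+:7]=[N-:3].C1CC[C:8](=[CH2:5])C1>>CS(=O)(=O)[N:6]1[N:7]=[N:3][CH2:5][C:8]12CCCC2`.

The forecaster's first thought went to the sulfonyl group: it should make the azide an electron-poor dipole, with N3 as the electrophilic end.

As drawn, from left to right, this step is a 1,3-dipolar cycloaddition of an azide to an alkene. Partner A is `CS(=O)(=O)[N:6]=[N+:7]=[N-:3]`, which bears N3, N6 and N7, and partner B is `[CH2:5]=[C:8]1CCCC1`, which bears C5 and C8.

Reading the drawing: N6 carries the sulfonyl group, N7 stands in the middle with the formal plus charge, and N3 is the terminal nitrogen with the formal minus charge. C5 is the exocyclic methylene end, and C8 is the ring carbon that holds it. Two bonds form, N6-C8 and N3-C5. The product has a new five-membered ring, and C8 is the spiro atom shared with the cyclopentane. C8-C5 drops to a single bond, and so does N6-N7.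

The forecaster reasoned that the alkene would be the donor and the azide the acceptor. It expected C5 to carry the larger coefficient of the nucleophilic orbital and to stand open, so the main contact should be C5 to N3. The forecaster judged N6-C8 to be the weaker electronic pairing, and it expected that bond to stay clearly longer than N3-C5. The forecaster thought that an activated azide and a good donor should ease the barrier. It expected the loss of azide linearity to keep a cost on the barrier all the same. The forecaster assumed a strongly exothermic closure, and it reasoned that this would push the transition state toward the reactant side. It guessed an early transition state with both forming bonds still long. The forecaster guessed a length for N3-C5 and one for N6-C8, and it guessed a barrier above the complex of the two partners.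

What does the saddle point look like? The optimised structure has N3-C5 at 2.02 Å at the transition state, and the forecast of 2.15 Å for N3-C5 was 0.13 Å too long, which counts as a hit. The other forming bond comes in with N6-C8 at 2.32 Å. The forecast of 2.50 Å for N6-C8 was 0.18 Å too long. For scale, the path ends with N3-C5 at 1.48 Å at the product end of the path and N6-C8 at 1.49 Å.

How far have the bonds come at that point? Bond orders are the next thing to look at; the charges are IAO charges and the bond orders are of Wiberg's kind, in the IAO basis, at B3LYP-D3(BJ)/def2-SVP. The new contacts carry a bond order of 0.44 for N3-C5 at the transition state and a bond order of 0.23 for N6-C8. The bonds already present in the partners carry a bond order of 1.34 for N6-N7, a bond order of 1.48 for C8-C5 and a bond order of 2.08 for N7-N3. In terms of progress, N3-C5 has made 44% of its change in bond order, and N6-C8 has made 25% of its change in bond order. On average the two forming bonds stand at 35% of their change in bond order. The same structure has a synchronicity of 0.72 at the transition state. The blind forecast that the transition state would be early holds: the transition state is early.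

Now the sequence of events along the path. At the transition state, N6-C8 is less advanced than N3-C5, and along the path N3-C5 changes before N6-C8. The path has a single stage.

A note on the two alkene carbons, atom by atom. C5 shows -0.34 e on C5 at the reactant end of the path, then -0.29 e on C5 at the transition state. C8 shows 0.03 e on C8 at the reactant end of the path, then 0.11 e on C8 at the transition state.

Orbitals next, partner by partner. Partner A has the HOMO of partner A at -8.2 eV at B3LYP-D3(BJ)/def2-SVP and the LUMO of partner A at -2.1 eV at B3LYP-D3(BJ)/def2-SVP. Partner B has the HOMO of partner B at -6.6 eV at B3LYP-D3(BJ)/def2-SVP and the LUMO of partner B at 0.3 eV at B3LYP-D3(BJ)/def2-SVP. The gap from the HOMO of partner B to the LUMO of partner A at B3LYP-D3(BJ)/def2-SVP, 4.5 eV, is smaller than the gap from the HOMO of partner A to the LUMO of partner B at B3LYP-D3(BJ)/def2-SVP, 8.5 eV.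

That leaves the energies. For these, unless something else is named, barriers are counted from the complex of the two partners and given in electronic energy, in the gas phase, at ωB97M-V/def2-TZVP//B3LYP-D3(BJ)/def2-SVP. The ring closure as a whole comes with a -26.2 kcal/mol reaction energy at ωB97M-V/def2-TZVP//B3LYP-D3(BJ)/def2-SVP in the gas phase, in electronic energy, between the minima at the two ends of the path. What does reaching the saddle point cost each partner? The electronic distortion energy of partner A at B3LYP-D3(BJ)/def2-SVP in the gas phase, 27.3 kcal/mol, is larger than that of partner B, 8.6 kcal/mol. Beside that stands an electronic interaction energy of -26.8 kcal/mol between the two distorted partners at the transition state at B3LYP-D3(BJ)/def2-SVP in the gas phase.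

Now the height of the climb. One reference value is a 9.0 kcal/mol barrier at B3LYP-D3(BJ)/def2-SVP in the gas phase, in electronic energy, above the separated molecules. The barrier this note is after comes out as a 22.3 kcal/mol barrier at ωB97M-V/def2-TZVP//B3LYP-D3(BJ)/def2-SVP in the gas phase, in electronic energy, above the complex of the two partners. The blind forecast of 16.0 kcal/mol for the barrier in electronic energy above the complex of the two partners at ωB97M-V/def2-TZVP//B3LYP-D3(BJ)/def2-SVP in the gas phase was 6.3 kcal/mol too low.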